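`C[C:7](=[O:8])[NH:2][C:3](C)(C)C`

A: What happens at the atoms of this amide in its step, and how far is the barrier of that step corrected?

B: The ring of four atoms at the saddle point is made of C3, N2, C7 and O8, in the reaction `C[C:7](=[O:8])[NH:2][C:3](C)(C)C>>[H]/[N:2]=[C:7](\C)[O:8][C:3](C)(C)C`. In this step, as in every member of its class, a carbon-oxygen bond forms, a carbon-nitrogen bond breaks, a carbon-nitrogen single bond becomes a double bond and a carbon-oxygen double bond becomes a single bond; the members are steps that start from one molecule, all from two public data sets and recomputed here. Of a structure only the changing bonds, and which of them have an atom in common, decide on membership; 10 non-hydrogen atoms is the largest member's size.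

The reactant is a secondary amide. C7 is its carbonyl carbon: it carries a methyl group, a double bond to O8 and a single bond to N2. N2 carries one hydrogen and links C7 to C3. C3 is a tertiary carbon with three methyl groups, and together they make up a tert-butyl group on nitrogen. O8 is bonded to C7 alone.

In the step, the C3-N2 bond breaks and the C3-O8 bond forms, and the tert-butyl group ends up on oxygen. N2-C7 rises to a double bond, and C7-O8 drops to a single bond. What is new in the product is an imidate: O8 now bears C3 and C7 through two single bonds, and N2 now bears its hydrogen and a double bond to C7.

In this class one molecule passes through the saddle point; its barriers here are measured from the minimum at the reactant end of the path, at B3LYP-D3(BJ)/def2-SVP, gas phase, on that level's own geometries and harmonic frequencies. The energy that vibrations keep at absolute zero, the zero-point energy, differs between starting point and saddle point: that difference is added to the electronic barrier. For this step the calculation gives 69.6 kcal/mol in electronic energy and 67.3 kcal/mol with zero-point energy: its correction is -2.3 kcal/mol. 111 of this class's steps give a median correction of -2.5 kcal/mol; their middle four fifths span -2.8 kcal/mol to -1.6 kcal/mol; the step told here lies inside that range. For a further step of the class: its electronic barrier less 2.5 kcal/mol, margin 0.9 kcal/mol: enough in at least four of five counted steps. For this step the median correction gives 67.1 kcal/mol, the computed barrier 67.3 kcal/mol: a gap of 0.2 kcal/mol, inside the margin.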